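What has to be known about the frontier orbitals of the two molecules, and which molecules are they? Partner A is `CC[C:1]#[N+:3][O-:8]`, which bears C1, N3 and O8, and partner B is `CSC1=CC(=O)[CH:9]=[CH:6]C1=O`, which bears C6 and C9. For partner A, the calculation places the HOMO of partner A at -6.8 eV at B3LYP-D3(BJ)/def2-SVP and the LUMO of partner A at 0.6 eV at B3LYP-D3(BJ)/def2-SVP. Partner B has the HOMO of partner B at -6.7 eV at B3LYP-D3(BJ)/def2-SVP and the LUMO of partner B at -3.5 eV at B3LYP-D3(BJ)/def2-SVP. Which pairing of a filled orbital with an empty one has the narrower gap? The gap from the HOMO of partner B to the LUMO of partner A at B3LYP-D3(BJ)/def2-SVP, 7.2 eV, is larger than the gap from the HOMO of partner A to the LUMO of partner B at B3LYP-D3(BJ)/def2-SVP, 3.3 eV.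

Those energies say nothing yet about bonds, so the drawing has to be read next: `CC[C:1]#[N+:3][O-:8].CSC1=CC(=O)[CH:9]=[CH:6]C1=O>>CC[C:1]1=[N:3][O:8][C@@H:9]2C(=O)C=C(SC)C(=O)[C@H:6]12`. As drawn, from left to right, this step is a 1,3-dipolar cycloaddition of a nitrile oxide to an alkene. Two bonds form, C1-C6 and O8-C9, and a ring of five atoms closes through C1, N3, O8, C9 and C6. C6-C9 drops to a single bond, and C1-N3 drops from a triple to a double bond. The ethyl group is bonded to C1. C6 and C9 are each bonded to a ring carbonyl carbon, and the carbonyl next to C6 is joined to the ring carbon bearing the methylthio group.

How long are the new bonds at the saddle point? The optimised structure has 2.16 Å for C1-C6 and 2.19 Å for O8-C9 at the transition state. The product has C1-C6 measuring 1.53 Å at the product end of the path and O8-C9 measuring 1.46 Å. Lengths alone leave open how much bonding has developed, and that needs a defined measure: the charges are IAO charges and the bond orders are of Wiberg's kind, in the IAO basis, at B3LYP-D3(BJ)/def2-SVP. The bond order of C1-C6 at the transition state, 0.32, and that of O8-C9, 0.27, are about the same. How far along is the structure? The two forming bonds have made 31% of their change in bond order on average at the transition state. This is an early transition state. Is there any intermediate stage to look for? The path has a single stage, with a synchronicity of 0.94 at the transition state.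

Which partner gives electrons on the way there? Partner A has given up 0.08 e of charge at the transition state, and partner B has taken up 0.08 e of charge at the transition state.

What does it cost to bend each partner into shape? A convention comes in here: unless the sentence names something else, read every energy as electronic energy at ωB97M-V/def2-TZVP on geometries from B3LYP-D3(BJ)/def2-SVP in the gas phase and every barrier as measured from the separated molecules. The electronic distortion energy of partner A at B3LYP-D3(BJ)/def2-SVP in the gas phase, 20.4 kcal/mol, is larger than that of partner B, 5.3 kcal/mol. Opposite that cost stands an electronic interaction energy of -24.1 kcal/mol between the two distorted partners at the transition state at B3LYP-D3(BJ)/def2-SVP in the gas phase.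

How high is the climb, then? The calculation arrives at a barrier of 6.7 kcal/mol at ωB97M-V/def2-TZVP//B3LYP-D3(BJ)/def2-SVP in the gas phase, in electronic energy, above the separated molecules. And where does the step end? Its end point lies at a -41.0 kcal/mol reaction energy at ωB97M-V/def2-TZVP//B3LYP-D3(BJ)/def2-SVP in the gas phase, in electronic energy, between the separate, relaxed molecules of the two sides.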